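`C[C:2](O)=[O:5].C/[CH:9]=[CH:1]/O`

A methyl group and a hydroxyl group sit on C2 of the acid, a methyl group sits on C9 of the enol, and a hydroxyl group sits on C1: `C[C:2](O)=[O:5].C/[CH:9]=[CH:1]/O>>C[C@:2]1(O)[O:5][C@@H:9](C)[C@@H:1]1O`. What changes in this step is this: a carbon-carbon bond forms, a carbon-oxygen bond forms, a carbon-carbon double bond becomes a single bond and a carbon-oxygen double bond becomes a single bond; the class of this step holds steps that start from two molecules, taken from a public data set and computed anew, that share one pattern of such changes with it. In the steps of one class the same bonds change and the same ones share an atom; the members have at most 10 non-hydrogen atoms.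

What are the two molecules? The acid `C[C:2](=[O:5])O` is acetic acid, and O5 is its carbonyl oxygen, double-bonded to C2. The enol `C/[CH:9]=[CH:1]/O` has its double bond between C9 and C1, and each of these carbons bears a hydrogen.

Which bonds change, and between which atoms? C2-C1 forms, joining the carbonyl carbon of the acid to the enol carbon that bears the hydroxyl group. O5-C9 forms, joining the carbonyl oxygen to the enol carbon that bears the methyl group. C1-C9 drops to a single bond, and C2-O5 drops to a single bond.

What is new in the product? The product `C[C@@H:9]1[O:5][C@:2](C)(O)[C@H:1]1O` holds a four-membered ring, an oxetane, with O5 as its one oxygen and C2, C9 and C1 as its carbons. C2 now bears its methyl and hydroxyl groups along with O5 and C1. C9 bears O5, and C1 bears C2. All three ring carbons are stereocentres as drawn.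

Gas phase, electronic energies, barriers from the separated molecules; the geometries come from B3LYP-D3(BJ)/def2-SVP. At B3LYP-D3(BJ)/def2-SVP this step's barrier is 62.1 kcal/mol, at ωB97M-V/def2-TZVP 63.5 kcal/mol: a move by +1.4 kcal/mol. That move has a median of +1.0 kcal/mol in its class (193 steps computed alike) and runs from -0.5 kcal/mol to +3.1 kcal/mol in eight of ten: this step lies inside that span. A median move of +1.0 kcal/mol is less than the scatter around it: the allowance counts for more than the median; the barrier at ωB97M-V/def2-TZVP of a next step computed alike is estimated by its barrier at B3LYP-D3(BJ)/def2-SVP with the class's median added, give or take 2.1 kcal/mol: of the steps counted, eight of ten or more bear that out. This step's own barriers, 62.1 kcal/mol at B3LYP-D3(BJ)/def2-SVP and 63.5 kcal/mol at ωB97M-V/def2-TZVP, differ by 1.4 kcal/mol; with the median added the sum reads 63.1 kcal/mol and misses by 0.4 kcal/mol: within the allowance. This step is itself among the 193 steps counted.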